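What could the forecaster see, and what not? I start there. It had the two drawn structures, the list of bonds that change, the level and the medium. It had no number from the calculation.

I look at the same drawing myself. The reactant is `C[CH:7]1C[C:3](O)=[C:9](N)[C:1]1=O`, a ring of five atoms. C1 is the ketone carbon. C9 carries the amino group and is drawn with a double bond to C3. C3 carries the hydroxyl group. C7 is the saturated ring carbon with the methyl group, and it is joined to C1.

The product is `C[CH:7]1C[C:3]1(O)[C:9](N)=[C:1]=O`. Here C7-C1 breaks. C7-C3 forms. That closes a ring of three atoms around C3, which keeps its hydroxyl group. C3-C9 drops to a single bond. C1-C9 rises to a double bond, so C1 now stands in the middle of a cumulated unit, outside any ring. The four reacting atoms, C7, C1, C9 and C3, form a ring of four atoms at the transition state.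

Now the forecast. The forecaster pictured C7 walking across the three-carbon unit from the carbonyl carbon to the enol carbon. The forecaster reasoned that the reactant has conjugation running from the amino group through the double bond to the ketone, but it mistook the group: that conjugation runs from the hydroxyl group on C3. It reasoned that the product gives this up and builds a small ring and a reactive cumulated unit. The forecaster concluded that the step would cost energy, and that the transition state should therefore lie late. It thought that a shift of an alkyl group across three carbons has no good orbital pathway, so the barrier should be large. The forecaster argued that the amino and hydroxyl groups could ease the developing positive character at C9 and C3. It expected that this help would not make up for what is given up. For the geometry, the forecaster expected the breaking bond to be well stretched, and it expected the forming bond to be already fairly short.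

I take the geometry before anything else. For the forming bond the calculation gives C7-C3 at 1.91 Å at the transition state, against C7-C3 at 1.52 Å at the product end of the path. On this length: the blind forecast of 1.85 Å for C7-C3 at the transition state was 0.06 Å too short, which counts as a hit.

Next the breaking bond. The calculation starts it with C7-C1 at 1.55 Å at the reactant end of the path and puts C7-C1 at 2.32 Å at the transition state. On this length: the forecast of 2.20 Å for C7-C1 was 0.12 Å too short, which counts as a hit.

How far have the bonds come at the saddle point? I need a convention for that: by bond order is meant the Wiberg bond order in the IAO basis, by charge the IAO charge, at B3LYP-D3(BJ)/def2-SVP. The calculation then finds a C7-C3 bond order of 0.48 at the transition state and a C7-C1 bond order of 0.26. In terms of progress, C7-C3 has made 51% of its change in bond order, and C7-C1 has made 72% of its change in bond order. For the pair, on average the two forming and breaking bonds stand at 62% of their change in bond order. The two bonds of the three-carbon unit show a C1-C9 bond order of 1.50 and a C3-C9 bond order of 1.07. As for the course of the path, along the path the bonds change in one stage. On the position of the transition state: the blind forecast that the transition state would be late holds: the transition state is late.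

Now the energies, and a convention comes with them: the level is M06-2X/def2-TZVP//B3LYP-D3(BJ)/def2-SVP in the gas phase and the energies are given in electronic energy, unless something else is named; a barrier is counted from the minimum at the reactant end of the path. From end to end the calculation gives a 48.9 kcal/mol reaction energy in electronic energy between the minima at the two ends of the path at M06-2X/def2-TZVP//B3LYP-D3(BJ)/def2-SVP in the gas phase. How high is the climb? One functional gives a 78.7 kcal/mol barrier in electronic energy above the minimum at the reactant end of the path at B3LYP-D3(BJ)/def2-SVP in the gas phase. Another gives an 81.0 kcal/mol barrier in electronic energy above the minimum at the reactant end of the path at ωB97M-V/def2-TZVP//B3LYP-D3(BJ)/def2-SVP in the gas phase. The one I am after is a 79.3 kcal/mol barrier in electronic energy above the minimum at the reactant end of the path at M06-2X/def2-TZVP//B3LYP-D3(BJ)/def2-SVP in the gas phase. On the barrier: the blind forecast of 55.0 kcal/mol for the barrier in electronic energy above the minimum at the reactant end of the path at M06-2X/def2-TZVP//B3LYP-D3(BJ)/def2-SVP in the gas phase was 24.3 kcal/mol too low.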